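Student: Which bonds change when nitrous oxide meets this alkyne, and what does the calculation make of the step?

Tutor: Start with the drawing: `[N-:4]=[N+:1]=[O:9].c1cc(C[C:7]#[CH:3])co1>>c1cc(C[c:7]2[n:4][n:1][o:9][cH:3]2)co1`. As drawn, from left to right, this step is a 1,3-dipolar cycloaddition of nitrous oxide to an alkyne.

On the left stand two molecules. Nitrous oxide is a chain of three atoms, N4, N1 and O9, with a formal negative charge on the end nitrogen N4 and a formal positive charge on the central nitrogen N1. The alkyne `[CH:3]#[C:7]Cc1ccoc1` has its triple bond between C3 and C7. C3 is the terminal carbon and bears a hydrogen. C7 bears a methylene group, and that group links it to the beta position of a furan ring.

On the right stands one molecule, `c1cc(C[c:7]2[cH:3][o:9][n:1][n:4]2)co1`, with two rings of five atoms: the furan and a new oxadiazole, linked through the methylene group. Two bonds are new. O9-C3 forms, joining the oxygen end of the chain to the terminal carbon, and N4-C7 forms, joining the end nitrogen to the carbon that bears the methylene group. O9-N1 drops to a single bond. The triple bond between the two alkyne carbons is gone, and the product shows no formal charge on N4 or N1.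

A reaction energy here is the product side's energy less the reactant side's, taken between the separate, relaxed molecules of the two sides; in this class two molecules become one; the level is B3LYP-D3(BJ)/def2-SVP in the gas phase, for geometries and harmonic frequencies too. In electronic energy the reaction energy is -46.0 kcal/mol, with zero-point energy -42.3 kcal/mol: this step's correction comes to +3.7 kcal/mol. The correction is a change in zero-point energy, the energy that every vibration keeps even at absolute zero: where two molecules join, part of their translation and rotation turns into new vibrations, which add to the product side's zero-point energy. Over all 30,156 computed steps in which two molecules become one, whatever their class, none larger than 28 non-hydrogen atoms, the median correction is +4.5 kcal/mol, four in five from +3.4 kcal/mol to +5.6 kcal/mol; so the rule by the count of molecules reads, for a step of no known class: its electronic reaction energy plus 4.5 kcal/mol, with 1.1 kcal/mol as the margin. That margin comes from the classes counted, most of them cycloadditions, and holds less often outside them. Taken by itself, this class has 119 counted steps with a median correction of +3.6 kcal/mol, and +3.3 kcal/mol to +3.8 kcal/mol holds four in five; the step told here stands inside that range. Knowing the class sharpens the estimate: add 3.6 kcal/mol to the electronic reaction energy of a further step to reach the one with zero-point energy, margin 0.3 kcal/mol, that range's farthest reach from its median, which covers at least four in five of the counted steps; such a margin covers the correction alone and says nothing of how accurate either reaction energy is. Here the rule by the count of molecules yields -41.5 kcal/mol and the calculation -42.3 kcal/mol: a gap of 0.8 kcal/mol, inside that rule's margin of 1.1 kcal/mol. The class's rule yields -46.0 kcal/mol plus 3.6 kcal/mol, that is -42.4 kcal/mol, and leaves 0.1 kcal/mol to the computed -42.3 kcal/mol: inside the class's margin of 0.3 kcal/mol; on this step the class's rule is the closer of the two.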